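Let us stand at the reactant end of the path and simply read the drawing, `C[C:3](O)([C-:1]=[NH2+:5])[CH2:4]C#N`. C3 is a carbon with four single bonds: a methyl group, a hydroxyl group, the methylene C4 that carries the cyano group, and C1. C1 is drawn with a negative formal charge and a double bond to N5, which carries the positive formal charge and two hydrogens. Apart from C3 and N5, C1 has no partner.

Now the product, `C/[C:3](O)=[C:1](\[NH2:5])[CH2:4]C#N`. C4, with its cyano group still attached, sits on C1, while C3 keeps its methyl and hydroxyl groups. So the cyanomethyl group moves from one carbon to its neighbour. In terms of bonds, C4-C1 forms and C4-C3 breaks. In the drawings C3-C1 rises to a double bond and C1-N5 drops to a single bond, and the formal charges are gone. C4, C3 and C1 are the reacting atoms, so the transition state has a ring of three atoms.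

What do we want to know? Where do the atoms of that triangle stand at points along the way, and what is the energy there? Where on the path does the transition state lie? How high is the barrier? Does the change of bonds come in one stage or in several?

We need conventions for this. For the energies, barriers are counted from the minimum at the reactant end of the path; unless something else is named they are given in electronic energy, in the gas phase, at B3LYP-D3(BJ)/def2-SVP. For the bonding, by bond order is meant the Wiberg bond order in the IAO basis, by charge the IAO charge.

We begin near the start of the stretch and look at the two distances from C4, one to C3 and one to C1. The calculation gives that at 4% of the stretch of the path in which the bonds change the electronic energy at B3LYP-D3(BJ)/def2-SVP in the gas phase is 10.0 kcal/mol above the minimum at the reactant end of the path, with C4-C1 at 2.27 Å (bond order 0.07), C4-C3 at 1.67 Å (0.85).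

Next we ask how the changes are distributed over the path. According to the calculation, along the path the bonds change in one stage. For each of the two bonds to C4 we can also ask where its own midpoint lies. The calculation finds that C4-C3 is half changed at 46% of the stretch of the path in which the bonds change, and that C4-C1 is half changed at 62% of that stretch.

Now the top. We want the place where the migrating methylene is held between its two carbons and the energy has its maximum. In the calculation the transition state comes at 54% of that stretch, and judged by how far the bond changes have come, the transition state is central. How high is that? From the path itself the calculation gives a 33.0 kcal/mol barrier in electronic energy above the minimum at the reactant end of the path at B3LYP-D3(BJ)/def2-SVP in the gas phase. A single-point energy on the same geometries gives a 37.0 kcal/mol barrier in electronic energy above the minimum at the reactant end of the path at ωB97M-V/def2-TZVP//B3LYP-D3(BJ)/def2-SVP in the gas phase.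

What remains is the product side. There we look again at the same triangle, at the distance from C4 to C1 and at what is left between C4 and C3. The calculation gives that at 75% of the stretch of the path in which the bonds change the electronic energy at B3LYP-D3(BJ)/def2-SVP in the gas phase is 25.7 kcal/mol above the minimum at the reactant end of the path, with C4-C1 at 1.87 Å (bond order 0.68), C4-C3 at 2.25 Å (0.16).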